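`COc1cccc([C@@:1]2(C)[CH:3]=[CH:4][CH2:2][S:6]2(=O)=O)c1`

What sits on the atoms that react? The reactant is a five-membered ring with two oxygens on its sulfur. C1 carries a methyl group and a meta-methoxyphenyl group and is bonded to S6. C2 is an unsubstituted methylene, also bonded to S6, and C3 and C4 are the ring carbons joined by the double bond. The step as drawn is `COc1cccc([C@@:1]2(C)[CH:3]=[CH:4][CH2:2][S:6]2(=O)=O)c1>>COc1cccc(/[C:1](C)=[CH:3]\[CH:4]=[CH2:2])c1.O=[S:6]=O`. As drawn, from left to right, this step is a cheletropic loss of sulfur dioxide from a 3-sulfolene to a diene. What has to change? C1-S6 and C2-S6 break, C1-C3 and C4-C2 rise to double bonds, and C3-C4 drops to a single bond.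

What should one expect from these structures alone? The forecaster reasoned that the bond from the quaternary C1 to sulfur should be weak. It reasoned that the aryl ring and the methyl group should ease any positive or radical character developing at C1, and it expected conjugation of the aryl ring with the nascent diene to lower the saddle point further. The forecaster concluded that the barrier should sit somewhat below that of the unsubstituted parent. For the far end of the path, the forecaster argued that trading two carbon-sulfur sigma bonds for a new pi bond and a very stable small molecule should leave the products below the reactant, and it expected the aryl conjugation to add a little more drive.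

How high is the saddle point, and counted from where? What follows is electronic energy at ωB97M-V/def2-TZVP on geometries from B3LYP-D3(BJ)/def2-SVP in the gas phase wherever nothing else is named, with each barrier counted from the reactant at its lowest located minimum. On that footing the calculation finds a 32.1 kcal/mol barrier in electronic energy above the reactant at its lowest located minimum at ωB97M-V/def2-TZVP//B3LYP-D3(BJ)/def2-SVP in the gas phase. The blind forecast of 28.0 kcal/mol for the barrier in electronic energy above the reactant at its lowest located minimum at ωB97M-V/def2-TZVP//B3LYP-D3(BJ)/def2-SVP in the gas phase lies 4.1 kcal/mol under the calculated value.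

Does that figure depend on the level chosen? The barrier in electronic energy above the reactant at its lowest located minimum in the gas phase, always with the saddle point and the minima on both sides as optimised at B3LYP-D3(BJ)/def2-SVP, comes to 18.5 kcal/mol at B3LYP-D3(BJ)/def2-SVP, 21.8 kcal/mol at B3LYP-D3(BJ)/def2-TZVP, 25.7 kcal/mol at PBE0-D3(BJ)/def2-SVP, 31.0 kcal/mol at ωB97X-D/def2-TZVP and 32.1 kcal/mol at ωB97M-V/def2-TZVP. How far does each move reach from the level of the geometries? Set against B3LYP-D3(BJ)/def2-SVP, B3LYP-D3(BJ)/def2-TZVP//B3LYP-D3(BJ)/def2-SVP raises the barrier, counted from the reactant at its lowest located minimum, by 3.3 kcal/mol, both in electronic energy in the gas phase. Next, set against B3LYP-D3(BJ)/def2-SVP, PBE0-D3(BJ)/def2-SVP//B3LYP-D3(BJ)/def2-SVP raises the barrier, counted from the reactant at its lowest located minimum, by 7.2 kcal/mol, both in electronic energy in the gas phase. The third comparison is this: set against B3LYP-D3(BJ)/def2-SVP, ωB97X-D/def2-TZVP//B3LYP-D3(BJ)/def2-SVP raises the barrier, counted from the reactant at its lowest located minimum, by 12.5 kcal/mol, both in electronic energy in the gas phase.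

Where does the step lead? The path ends with a reaction energy in electronic energy between the minima at the two ends of the path at ωB97M-V/def2-TZVP//B3LYP-D3(BJ)/def2-SVP in the gas phase that comes to 10.8 kcal/mol. The path also carries a reaction energy in electronic energy between the minima at the two ends of the path at B3LYP-D3(BJ)/def2-SVP in the gas phase that comes to -0.9 kcal/mol. The two sides give a reaction energy in electronic energy between the separate, relaxed molecules of the two sides at ωB97M-V/def2-TZVP//B3LYP-D3(BJ)/def2-SVP in the gas phase that comes to 14.3 kcal/mol. The blind forecast of -8.0 kcal/mol for the reaction energy in electronic energy between the separate, relaxed molecules of the two sides at ωB97M-V/def2-TZVP//B3LYP-D3(BJ)/def2-SVP in the gas phase lies 22.3 kcal/mol under the calculated value.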